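Student: How high is the barrier of this step, and how much does that number depend on the level of theory?

Tutor: Start with the structures, because everything else hangs on them. The step as drawn is `CC(=O)Oc1ccc([C:2]2=[CH:4][C:10](=[O:8])[C:7](=[O:1])[O:9]2)cc1>>CC(=O)Oc1ccc([C:2]([CH:4]=[C:10]=[O:8])=[O:9])cc1.[C-:7]#[O+:1]`. On the left stands a ring of five atoms: C2, C4, C10, C7 and O9. C2 carries a benzene ring with an acetoxy group at its para position, and C2 is double-bonded to C4. C10 carries the carbonyl oxygen O8, and its neighbour C7 carries the carbonyl oxygen O1. O9 is the ring oxygen, joined to C7 and C2.

The bonds that break are O9-C7 and C7-C10, so C7 leaves with O1. In the open chain that remains, O9-C2 rises to a double bond, C4-C2 drops to a single bond and C10-C4 rises to a double bond, while in the leaving fragment C7-O1 rises to a triple bond. As drawn, from left to right, this step is a loss of carbon monoxide from a furan-2,3-dione to an alpha-oxoketene.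

The saddle point and the minima on both sides were optimised at B3LYP-D3(BJ)/def2-SVP, and every other level is a single point on those geometries. So two questions are open. How high is the saddle point, and what is the reaction energy? And what does each level give for those two numbers?

Now for the energies: unless something else is named, an energy here is an electronic energy at B3LYP-D3(BJ)/def2-SVP in the gas phase, and a barrier is counted from the reactant at its lowest located minimum. The calculation gives the step a 28.5 kcal/mol barrier in electronic energy above the reactant at its lowest located minimum at B3LYP-D3(BJ)/def2-SVP in the gas phase. For the two sides it yields a reaction energy of 22.6 kcal/mol in electronic energy between the separate, relaxed molecules of the two sides at B3LYP-D3(BJ)/def2-SVP in the gas phase.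

Take the basis set next, with the functional kept. This single point gives the step a 25.5 kcal/mol barrier in electronic energy above the reactant at its lowest located minimum at B3LYP-D3(BJ)/def2-TZVP//B3LYP-D3(BJ)/def2-SVP in the gas phase. Its counterpart for the two sides is a reaction energy of 16.1 kcal/mol in electronic energy between the separate, relaxed molecules of the two sides at B3LYP-D3(BJ)/def2-TZVP//B3LYP-D3(BJ)/def2-SVP in the gas phase. In electronic energy in the gas phase, the change from B3LYP-D3(BJ)/def2-SVP to B3LYP-D3(BJ)/def2-TZVP//B3LYP-D3(BJ)/def2-SVP lowers the barrier, counted from the reactant at its lowest located minimum, by 3.0 kcal/mol.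

Now a different functional, beginning with the basis set of the geometry. Here the step has a 33.0 kcal/mol barrier in electronic energy above the reactant at its lowest located minimum at ωB97X-D/def2-SVP//B3LYP-D3(BJ)/def2-SVP in the gas phase. The two sides come out with a reaction energy of 22.5 kcal/mol in electronic energy between the separate, relaxed molecules of the two sides at ωB97X-D/def2-SVP//B3LYP-D3(BJ)/def2-SVP in the gas phase. In electronic energy in the gas phase, the change from B3LYP-D3(BJ)/def2-SVP to ωB97X-D/def2-SVP//B3LYP-D3(BJ)/def2-SVP raises the barrier, counted from the reactant at its lowest located minimum, by 4.5 kcal/mol.

The same functional with another basis set assigns the step a 29.4 kcal/mol barrier in electronic energy above the reactant at its lowest located minimum at ωB97X-D/6-311+G(d,p)//B3LYP-D3(BJ)/def2-SVP in the gas phase. For the two sides there is a reaction energy of 15.9 kcal/mol in electronic energy between the separate, relaxed molecules of the two sides at ωB97X-D/6-311+G(d,p)//B3LYP-D3(BJ)/def2-SVP in the gas phase. In electronic energy in the gas phase, the change from B3LYP-D3(BJ)/def2-SVP to ωB97X-D/6-311+G(d,p)//B3LYP-D3(BJ)/def2-SVP moves the barrier, counted from the reactant at its lowest located minimum, by 0.9 kcal/mol, which counts as about the same.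

One level remains. It gives the step a 31.0 kcal/mol barrier in electronic energy above the reactant at its lowest located minimum at M06-2X/6-31G(d)//B3LYP-D3(BJ)/def2-SVP in the gas phase. The two sides stand at a reaction energy of 20.3 kcal/mol in electronic energy between the separate, relaxed molecules of the two sides at M06-2X/6-31G(d)//B3LYP-D3(BJ)/def2-SVP in the gas phase. In electronic energy in the gas phase, the change from B3LYP-D3(BJ)/def2-SVP to M06-2X/6-31G(d)//B3LYP-D3(BJ)/def2-SVP raises the barrier, counted from the reactant at its lowest located minimum, by 2.5 kcal/mol.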